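Start with the bonds in `CC[N:7]([SiH3:9])[C:5](C)=[O:3]>>CC/[N:7]=[C:5](\C)[O:3][SiH3:9]`: Si9-O3 has to be made, and Si9-N7 has to be broken. As drawn, from left to right, this step is a 1,3-shift of a silyl group from nitrogen to oxygen. What are you looking at on the left? An amide. C5 carries a methyl group, a double bond to O3 and a single bond to N7, while N7 carries an ethyl group and the silyl group, whose silicon Si9 bears three hydrogens. Where does Si9 end up? N7 and O3 are both bonded to C5, so the silyl group passes between two atoms that share a neighbour. What is new on the right? Si9 is now bonded to O3, N7-C5 rises to a double bond, and C5-O3 drops to a single bond, which leaves N7 with the ethyl group and C5 as its two neighbours. Counted from the reactant at its lowest located minimum: electronic energies, gas phase, geometries from B3LYP-D3(BJ)/def2-SVP throughout. 13.6 kcal/mol at B3LYP-D3(BJ)/def2-SVP, 12.8 kcal/mol at B3LYP-D3(BJ)/def2-TZVP: this step's barrier moves by -0.8 kcal/mol between the two. Over 185 steps of the class, computed alike, that change has a median of -0.5 kcal/mol; its middle eight tenths run from -0.9 kcal/mol to -0.2 kcal/mol: this step lies inside that span. What to allow for on a next step of this class computed alike: 0.4 kcal/mol around the barrier at B3LYP-D3(BJ)/def2-SVP with the class's median added, as in eight of ten or more of these steps. This step itself: 13.6 kcal/mol at B3LYP-D3(BJ)/def2-SVP against 12.8 kcal/mol at B3LYP-D3(BJ)/def2-TZVP, 0.8 kcal/mol apart; with the median added 13.1 kcal/mol, 0.3 kcal/mol apart: within the allowance. The 185 steps counted include this step.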